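The (methoxycarbonyl)methyl member: `COC(=O)C[C:2](=[O:1])[CH2:4][Si:8](C)(C)C>>COC(=O)C[C:2]([O:1][Si:8](C)(C)C)=[CH2:4]`. The cyclopropyl member: `C[Si:8](C)(C)[CH2:4][C:2](C1CC1)=[O:1]>>C[Si:8](C)(C)[O:1][C:2](C1CC1)=[CH2:4]`.

Taken from left to right as drawn, the one reaction is a 1,3-shift of a silyl group from carbon to oxygen and so is the other.

Both reactions have the same reacting atoms: O1, C2, C4 and Si8, the silicon of a trimethylsilyl group. The left-hand side of each is a single molecule, a ketone whose carbonyl carbon C2 bears O1 and the methylene carbon C4, with Si8 attached to C4. The right-hand side of each is again a single molecule, a silyl enol ether: Si8 stands on O1, and C4 is a terminal methylene end. The Si8-O1 bond is new on the right-hand side, and the Si8-C4 bond is gone. C4-C2 rises to a double bond, and C2-O1 drops to a single bond. The one group changed from one member to the other stands on C2, an atom whose bonds change, and it is bonded there on both sides. In the (methoxycarbonyl)methyl member that group is a methylene carbon carrying the ester group, so the ester group lies one carbon away from C2. In the cyclopropyl member the group is a ring of three carbons, attached through one of them.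

Two reaction energies within 1.0 kcal/mol of each other are too close to call; otherwise the more negative one is named as the lower; what is compared throughout is the reaction energy at B3LYP-D3(BJ)/def2-SVP in the gas phase; a reaction energy is, for both members, the difference between the reactant and the product, each at its lowest located minimum, left-hand side subtracted from right-hand side; reactants and products keep the structures optimised at B3LYP-D3(BJ)/def2-SVP, where their harmonic frequencies are computed as well; free energy is meant at 298.15 K, with each molecule as an ideal gas at 1 atm. In electronic energy the reaction energy of the (methoxycarbonyl)methyl member is -7.7 kcal/mol and that of the cyclopropyl member -5.8 kcal/mol: the (methoxycarbonyl)methyl member is lower in reaction energy by 1.9 kcal/mol. Taken in free energy, the reaction energy is -8.6 kcal/mol in the (methoxycarbonyl)methyl member's case and -6.1 kcal/mol in the cyclopropyl member's: the (methoxycarbonyl)methyl member is lower in reaction energy by 2.5 kcal/mol. The difference, the cyclopropyl member's reaction energy less the (methoxycarbonyl)methyl member's, is itself a reaction energy: that of a formal exchange, the cyclopropyl member's reaction run forwards and the (methoxycarbonyl)methyl member's run backwards. The shifts from electronic energy to free energy are -0.9 kcal/mol (the (methoxycarbonyl)methyl member) and -0.3 kcal/mol (the cyclopropyl member); that takes the difference from +1.9 kcal/mol to +2.5 kcal/mol: a change of 0.6 kcal/mol. In this class, where 196 pairs of 185 reactions are counted, a pair's difference changes by a median of 0.6 kcal/mol, against 0.5 kcal/mol for a reaction energy alone, both as sizes; in eight pairs out of ten the change is 1.2 kcal/mol or less; for the 145 pairs that can be ranked in electronic energy, the ranking in free energy is the same in 136, reversed in none and too close to call in 9; that count includes this pair. For a pair of the class that was not counted, take the difference in free energy to be its value in electronic energy: within 1.2 kcal/mol of that value eight times out of ten; of the 145 ranked pairs the ranking survives in 136; here the difference is no steadier than a single reaction energy, whose median shift is 0.5 kcal/mol against 0.6 kcal/mol; whether the harmonic treatment is right in itself, these counts do not say. The rule, applied to this pair, misses by 0.6 kcal/mol, within the 1.2 kcal/mol allowed; in electronic energy as in free energy, the lower reaction energy belongs to the (methoxycarbonyl)methyl member.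

How often such an estimate holds was counted on some computed cases of the class; for further cases it may hold less often.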